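The bonds to be made and broken can be read straight off the reaction as drawn: `CC(=O)c1ccc([C:9](=[O:8])[CH:3]=[C:2]=[O:10])cc1.CO[C:7]#[CH:4]>>CO[c:7]1[o:8][c:9](-c2ccc(C(C)=O)cc2)[cH:3][c:2](=[O:10])[cH:4]1`. Two bonds form, O8-C7 and C2-C4, and none breaks outright. Everything else is a change of bond order along the atoms that join them.

Start with the left-hand partner. C2 is the central carbon of a ketene, with a double bond to O10 and a double bond to C3. C3 carries one hydrogen and is tied by a single bond to C9, a ketone carbon that holds O8 and the aryl ring. So a ketone and a ketene share one chain, O8, C9, C3, C2, with an oxygen at one end and the ketene carbon at the other. The aryl ring also carries an acetyl group, opposite C9, and no bond of that group changes.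

The other partner is an alkyne: C7 carries the methoxy group, C4 carries one hydrogen, and the two are joined by a triple bond. Now link the ends of the chain to the alkyne. O8 bonds to C7, and C2 bonds to C4. For that to happen, C7-C4 goes from a triple bond to a double bond. O8-C9 drops to a single bond, C9-C3 rises to a double bond, and C3-C2 drops to a single bond. C2-O10 is drawn as a double bond on both sides.

The product as drawn has a six-membered ring with one ring oxygen, a methoxy group and an aryl group on the two carbons beside that oxygen, and a ketone carbon opposite it. C7 now has two oxygens on it, O8 and the methoxy oxygen. C2 is the ketone carbon, bonded to C3, C4 and O10. The hydrogens on C3 and C4 stay in place. In the calculation all of this is one step with one saddle point.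

Energies are electronic, at B3LYP-D3(BJ)/def2-SVP; the barrier is counted from the complex of the two partners; each number in a solvent rests on single points at the gas-phase geometries and is set against the gas phase; 0.5 kcal/mol or less counts as about the same. For this ring closure the calculation gives a barrier of 9.1 kcal/mol in the gas phase. The conductor-like model raises the barrier by 1.1 kcal/mol in acetonitrile and raises it by 0.6 kcal/mol in toluene. SMD raises the barrier by 1.1 kcal/mol in acetonitrile and raises it by 0.2 kcal/mol in toluene: the second counts as about the same as in the gas phase. The conductor-like model and SMD lie within 0.5 kcal/mol of each other in the barrier, for each solvent. By charge is meant the IAO charge. The labelled atoms are O8, C9, C3, C2 and O10 of the ketene partner and C7 and C4 of the alkyne, and the bonds that change at them are O8-C7 and C2-C4, which form, and O8-C9, C9-C3, C3-C2, C7-C4 and C2-O10, whose bond orders change. The labelled atoms bear about as much charge, whatever its sign, at the transition state as at the reactant end of the path. Take 100 steps computed alike whose labelled atoms bear about as much charge, signs aside, at the transition state: acetonitrile in the conductor-like model lowers the barrier in 46 of them, leaves it about the same in 36 and raises it in 18; this step is among the 18 with the higher barrier; in SMD acetonitrile raises this step's barrier.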